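Two groups stand out on the reacting skeleton in `CO[C:8]([O:6][CH2:4][C:7](C)=[CH2:5])=[S:2]>>CO[C:8](=[O:6])[S:2][CH2:5][C:7](C)=[CH2:4]`: a methoxy group on C8 and a methyl group on C7. As drawn, from left to right, this step is a [3,3] rearrangement of an O-allylic thiono compound to the S-allylic thiolo compound, drawn as one step. On the left stands the thiono compound `[CH2:5]=[C:7](C)[CH2:4][O:6][C:8](=[S:2])OC`, in which S2 is double-bonded to C8 and O6 links C8 to the methylene carbon C4. C7 stands between C4 and the terminal methylene carbon C5, and its double bond goes to C5. C4 and C5 each carry two hydrogens and no other group. On the right stands the thiolo compound `[CH2:4]=[C:7](C)[CH2:5][S:2][C:8](=[O:6])OC`, with S2 linking C8 to the chain through C5 and with O6 as its carbonyl oxygen. S2-C5 is the new bond on the product side, and O6-C4 is gone. C4-C7 rises to a double bond, and C7-C5 drops to a single bond. Electronic energies in the gas phase are used throughout; by reaction energy is meant the difference between the reactant and the product, each at its lowest located minimum; the geometries come from B3LYP-D3(BJ)/def2-SVP and stay the same at both levels. The reaction energy of this step is -14.5 kcal/mol at B3LYP-D3(BJ)/def2-SVP, -16.7 kcal/mol at B3LYP-D3(BJ)/def2-TZVP; the shift is -2.2 kcal/mol. Over 367 counted steps of this class, the shift has its median at -2.3 kcal/mol; -2.7 kcal/mol to -1.8 kcal/mol holds eight of ten; this step, one of those counted, lies inside that span. On a further step of the class, the estimate of the reaction energy at B3LYP-D3(BJ)/def2-TZVP is the value at B3LYP-D3(BJ)/def2-SVP less 2.3 kcal/mol, with a margin of 0.5 kcal/mol, as far as that span reaches from the median; the margin tells how well the one level can stand in for the other in this class, not how accurate either is. Worked on this step, -14.5 kcal/mol less 2.3 kcal/mol makes -16.8 kcal/mol, against -16.7 kcal/mol at B3LYP-D3(BJ)/def2-TZVP; the two values lie 0.1 kcal/mol apart, inside the margin; taken over unchanged, the value at B3LYP-D3(BJ)/def2-SVP would lie 2.2 kcal/mol from the one at B3LYP-D3(BJ)/def2-TZVP.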